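`CC(C)/[CH:5]=[S+:4]/[O-:7].CC[C:6]#[CH:3]>>CC[C:6]1=[CH:3][C@@H:5](C(C)C)[S:4][O:7]1`

`CC(C)/[CH:5]=[S+:4]/[O-:7].FC(F)(F)[C:6]#[CH:3]>>CC(C)[C@H:5]1[S:4][O:7][C:6](C(F)(F)F)=[CH:3]1`

The two reactions shown share their class: either one, taken from left to right as drawn, is a 1,3-dipolar cycloaddition of a sulfine (a thiocarbonyl oxide) to an alkyne.

The one change between the two structures is the group on C6: an ethyl group in the ethyl member, a trifluoromethyl group in the trifluoromethyl member. The left-hand side of each reaction holds two molecules. One is the sulfine, common to both members, with an isopropyl group and a hydrogen on C5, a C5-S4 double bond, and O7 on S4; S4 carries the positive formal charge and O7 the negative one. The other is the terminal alkyne, with a hydrogen on C3 and a C3-C6 triple bond. The right-hand side holds one uncharged molecule, a five-membered ring of C5, S4, O7, C6 and C3. This ring has two bonds that the left-hand side lacks: C5-C3 and O7-C6. The C5-S4 double bond drops to a single bond, and the C3-C6 triple bond drops to a double bond; no pair of atoms bonded on the left-hand side is parted on the right-hand side. The changed group stands directly on an atom whose bonds change, on both sides: on the left-hand side C6 is one end of the triple bond, and on the right-hand side C6 is the ring atom bonded to O7 and C3.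

Structures are not part of the comparison: reactants and products are those of B3LYP-D3(BJ)/def2-SVP, and so are the harmonic frequencies; right-hand side less left-hand side, taken between the separate, relaxed molecules of the two sides: that is either member's reaction energy; a difference of 1.0 kcal/mol or less is too close to call; above that, the lower reaction energy is the more negative or less positive one; what is compared throughout is the reaction energy at B3LYP-D3(BJ)/def2-SVP in the gas phase; each free energy is that of ideal gases at 1 atm and 298.15 K; both reactions join two molecules into one; the entropy lost with the free motion of two molecules enters only the free energy, with a plus sign.

For the reaction energy in electronic energy the calculation returns -67.5 kcal/mol for the ethyl member and -70.5 kcal/mol for the trifluoromethyl member; the trifluoromethyl member's reaction energy is the lower of the two, by 3.0 kcal/mol.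

In free energy the ethyl member shows a reaction energy of -49.7 kcal/mol, the trifluoromethyl member one of -53.4 kcal/mol: the trifluoromethyl member is lower in reaction energy by 3.7 kcal/mol.

The trifluoromethyl member's reaction energy less the ethyl member's equals the energy of an exchange on paper, in which the trifluoromethyl member's reaction runs forwards and the ethyl member's backwards.

On going from electronic energy to free energy the reaction energy of the ethyl member shifts by +17.8 kcal/mol, the one of the trifluoromethyl member by +17.1 kcal/mol; the difference between the two changes by 0.7 kcal/mol, from -3.0 kcal/mol to -3.7 kcal/mol.

From 461 reactions of this class 566 pairs were formed and counted: the median shift of a reaction energy is 17.2 kcal/mol in size, the median change of a difference 0.6 kcal/mol; eight in ten differences change by 1.0 kcal/mol or less; for the 435 pairs that can be ranked in electronic energy, the ranking in free energy is the same in 403, reversed in none and too close to call in 32; that count includes this pair.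

For one more pair from the class, the difference in electronic energy serves as the estimate in free energy, to within 1.0 kcal/mol eight times out of ten; in 403 of the 435 ranked pairs the lower member stays the same; the 0.6 kcal/mol of a difference compares with 17.2 kcal/mol for a reaction energy on its own: at least double; what is measured is the change of the kind of energy, not the error of the harmonic treatment.

This pair: a change of 0.7 kcal/mol in the difference, within the 1.0 kcal/mol that covers eight pairs in ten; in electronic energy as in free energy, the lower reaction energy belongs to the trifluoromethyl member.

How often such an estimate holds was counted on some computed cases of the class; for further cases it may hold less often.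

A basis as small as def2-SVP describes oxidised sulfur poorly. With the geometries unchanged, a better level, ωB97M-V/def2-TZVP, gives electronic reaction energies of -54.7 kcal/mol for the ethyl member and -57.6 kcal/mol for the trifluoromethyl member.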